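`C[C@@H:6]1[CH:3]=[C:4](c2ncco2)[CH2:8][S:2]1(=O)=O>>C/[CH:6]=[CH:3]/[C:4](c1ncco1)=[CH2:8].O=[S:2]=O`

`C[Si](C)(C)O[C:4]1=[CH:3][C@@H:6](C)[S:2](=O)(=O)[CH2:8]1>>C[Si](C)(C)O[C:4](/[CH:3]=[CH:6]/C)=[CH2:8].O=[S:2]=O`

As drawn, from left to right, either reaction is a cheletropic loss of sulfur dioxide from a 3-sulfolene to a diene.

One change separates the two structures: the group on C4. In the oxazol-2-yl member it is an oxazole ring, attached through its carbon between nitrogen and oxygen; in the trimethylsiloxy member it is a trimethylsilyl group attached through an oxygen. The rest of each drawing is identical. Each reactant is a five-membered ring of one sulfur and four carbons. Going round it: S2 carries two oxygens and is bonded to C6 and C8, C6 bears a methyl group and is a drawn stereocentre, C3 is double-bonded to C4, and C8 is a methylene linking C4 back to S2. In both reactions, C6-S2 and C8-S2 break, and no new bond joins atoms that were unbonded. C3-C4 drops to a single bond. C6-C3 rises to a double bond, and C4-C8 rises to a double bond. C4 keeps the same three neighbours, and the changed group sits on it, next to C8 and C3, with C8 being an atom that loses a bond. The products are sulfur dioxide, holding S2, and an open-chain diene running C6, C3, C4, C8, with the methyl group on C6, the changed group on C4, a methylene end at C8 and the C6-C3 double bond drawn trans.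

All barriers here are electronic energies in the gas phase; the two barriers have the same kind of zero: the reactant at its lowest located minimum; no structure is optimised anew for either level: the geometries are those of B3LYP-D3(BJ)/def2-SVP; two barriers that lie 1.0 kcal/mol or less apart count as too close to call.

At B3LYP-D3(BJ)/def2-SVP, the oxazol-2-yl member has a barrier of 19.3 kcal/mol and the trimethylsiloxy member one of 15.1 kcal/mol; between the two lies a gap of 4.2 kcal/mol, the trimethylsiloxy member being the lower.

The barriers at B3LYP-D3(BJ)/def2-TZVP are 23.2 kcal/mol for the oxazol-2-yl member and 20.0 kcal/mol for the trimethylsiloxy member, a gap of 3.2 kcal/mol with the trimethylsiloxy member as the lower.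

Between B3LYP-D3(BJ)/def2-SVP and B3LYP-D3(BJ)/def2-TZVP the two barriers move by +3.9 kcal/mol (the oxazol-2-yl member) and +4.9 kcal/mol (the trimethylsiloxy member); with its sign, as the trimethylsiloxy member's barrier less the oxazol-2-yl member's, the gap reads -4.2 kcal/mol and then -3.2 kcal/mol: a move of 1.0 kcal/mol.

With 438 pairs of 294 reactions of this class counted, 4.9 kcal/mol is the median size of a barrier's move and 0.5 kcal/mol that of a gap's; eight of ten gaps move by 1.2 kcal/mol or less; 266 of the pairs have a gap that is called at B3LYP-D3(BJ)/def2-SVP: at B3LYP-D3(BJ)/def2-TZVP the order is kept in 223 of these, turned round in none and too close to call in 43; the count takes in this pair too.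

If a further pair of this class is in question, take the gap at B3LYP-D3(BJ)/def2-SVP as the estimate of the gap at B3LYP-D3(BJ)/def2-TZVP, usually to within 1.2 kcal/mol; the barriers themselves move at least twice as far: 4.9 kcal/mol in the median against 0.5 kcal/mol; the 1.2 kcal/mol comes from the spread of the gaps' moves and says nothing of the error of either level.

Here the gap moves by 1.0 kcal/mol, which is within the allowance of 1.2 kcal/mol; the trimethylsiloxy member has the lower barrier at B3LYP-D3(BJ)/def2-SVP and at B3LYP-D3(BJ)/def2-TZVP alike: the order holds.

How often such an estimate holds was counted on some computed cases of the class; for further cases it may hold less often.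

On the same geometries the more reliable ωB97M-V/def2-TZVP gives barriers of 32.9 kcal/mol for the oxazol-2-yl member and 29.4 kcal/mol for the trimethylsiloxy member.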